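The groups beside the bond you asked about come first. In `c1cccc(c1)N1CCN(CC1)C[C:2]([NH:3][c:5]1ncc(s1)C)=[O:4]`, case A, the carbonyl carbon C2 carries O4 and a methylene group, and that methylene leads to a piperazine ring with a phenyl group on its far nitrogen. Its partner N3 carries H3 and C5, and C5 belongs to a five-membered ring in which sulfur and nitrogen are both bonded to C5, with a methyl group further round. In `Fc1cccc(F)[c:10]1[NH:7][C:6](=[O:11])[c:12]1[nH]cc([cH:8]1)C(=O)c1ccccc1F`, case B, the carbonyl carbon C6 carries O11 and C12, a carbon of a pyrrole ring, and its partner N7 carries H7 and C10, a carbon of a benzene ring with a fluorine on each of the ring positions beside it. What the two share at the axis is a carbonyl carbon bonded to a nitrogen that holds one hydrogen and one ring carbon. What differs there is the third group on the carbonyl carbon, a methylene in case A and a pyrrole carbon in case B, and the ring on nitrogen, the sulfur-bearing five-membered ring in one and the fluorine-flanked benzene ring in the other. The step, each time, is a turn around the carbon-nitrogen bond in an N-aryl amide. All the interest lies in how the atoms travel between the two drawn forms. Both energies and geometries were taken from OrbMol v2, which is a neural network potential. Take case A first, and keep your eye on the carbonyl oxygen. The side of O4 of case A is held by C5 in the starting form and by H3 in the final form. C2-N3 of case A goes from 1.37 Å in the starting form to 1.45 Å at the top of the barrier and to 1.38 Å in the final form. The group joined through C5-N3 of case A turns as well. Now for the cost of that motion. Counting starts at the starting form, in gas-phase electronic energy. The path demands a climb of 17.3 kcal/mol to the saddle point for case A. One starting conformer of each molecule was followed. The second minimum of case A sits 4.8 kcal/mol above the first. OrbMol v2 was built to copy ωB97M-V in def2-TZVPD. Turn now to the second drawing and read the same atoms in the same order. In the starting form C10 of case B stands on the side of O11, and in the final form H7 does. The torsion O11-C6-N7-H7 of case B moves from about 145° through 47° at the top of the barrier to about 5°. At the top of the barrier the torsion O11-C6-N7-C10 of case B comes to -76°; it is about 0° in the starting form and about -160° in the final form. At the top of the barrier both groups on N7 of case B lean toward O11, one on each face of the carbonyl plane. At the top of the barrier C6-N7 of case B comes to 1.46 Å; it is 1.40 Å in the starting form and 1.39 Å in the final form. In the starting form the total of the bond angles around N7 of case B is 350°, at the top of the barrier about 335°, in the final form 358°. Now look at the bonds on either side of the axis. N7-C10 of case B turns as well on the way. C6-C12 of case B turns as well on the way. The departure from flat about C6-C12 of case B is about 25° in the starting form, about 5° at the top of the barrier and about 20° in the final form. C6-C12 of case B moves from 1.47 Å through 1.45 Å at the top of the barrier to 1.47 Å. C6-O11 of case B reads 1.20 Å at the top of the barrier, against 1.21 Å in the starting form and 1.21 Å in the final form. The energy ledger for this path holds a saddle point 7.4 kcal/mol above the start for case B and a return barrier of case B of 6.4 kcal/mol. The second minimum of case B sits 1.0 kcal/mol above the first. Each molecule has a single located saddle point here, and more may exist. Put the two climbs side by side now. From case B to case A the barrier goes up by 9.9 kcal/mol. Read that figure with the whole drawings in view: case A has its piperazine and phenyl groups, and case B has the pyrrole with a fluorinated benzoyl group on it. The molecules differ in more than the groups beside the axis.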